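Both sides of this step keep the same bonds and the same skeleton: the benzimidazole with its aminomethyl arm, the acetyl group, and the benzyl group with a benzyloxy substituent on its ring. The molecule is `n1c2c([nH]c1CN)cc[c:2]([N:1]([CH2:7][c:5]1ccccc1OCc1ccccc1)[C:3](=[O:6])[CH3:4])c2`. What happens here is a turn about the carbon-nitrogen bond of an N-aryl amide. The axis is C3-N1, where C3 belongs to the acetyl group with methyl C4 and oxygen O6, and N1 also holds C2 of the benzimidazole and benzyl carbon C7. Before the turn C7 stands on the side of O6, and after the turn C2 does. Both energies and geometries were obtained with OrbMol v2 (a neural network potential).

The forecaster saw the drawing, the type of step and a note on the start, and no number. The forecaster reasoned that the tertiary amide bond had to give up its partial double-bond character, and that N1 was already sharing some of its lone pair with the aryl ring at C2, even with that ring turned well out of the amide plane. That competition, the crowding from the two large groups on nitrogen and the absence of any polar medium to stabilise the charge-separated amide all pointed to a barrier below that of a simple dialkyl amide. The start looked like the habitual choice of anilides of this kind, with the ring face-on to methyl C4 and away from the oxygen lone pairs. The end form, with C7 pushed against C4, seemed somewhat less stable, though a weak contact from an aryl hydrogen to O6 and dispersion from the folded benzyloxy arm promised to keep the penalty small. At the transition state, N1 was pictured as pyramidal, with its lone pair out of line with the carbonyl pi system and the axis stretched toward a single bond.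

Now the calculation. Counting starts at the starting minimum, with gas-phase electronic energy. The step climbs over a barrier of 20.4 kcal/mol. One starting conformer underlies the barrier. Counted from the start, the final form is 5.5 kcal/mol higher, which leaves 14.9 kcal/mol for the reverse step. The guess of 15.0 kcal/mol for the barrier ended up 5.4 kcal/mol too low. For end minus start the forecast stood at 2.0 kcal/mol, 3.5 kcal/mol too low.

Take the axis first. C3-N1 reads 1.44 Å in the transition structure, against 1.37 Å before the turn and 1.37 Å after the turn. The guess of 1.44 Å for the axis at the saddle point met the computed value. The dihedral angle O6-C3-N1-C7 passes from about 5° through 72° in the transition state to about 175°, and at the saddle point the torsion angle O6-C3-N1-C2 comes to -61°; it is about 175° before the turn and about 5° after the turn. At the transition state both groups on N1 lean toward O6, one on each face of the carbonyl plane. The total of the bond angles around N1 moves from 360° through about 340° at the saddle point to 359°. A turn about N1-C7 comes with the motion: the torsion angle C3-N1-C7-C5 runs from about 90° before the turn to 141° at the saddle and to about 110° after the turn. N1-C2 turns as well on the way. Just one of the two paths over the top was followed. Inside the acetyl group, C3-O6 is 1.22 Å before the turn, 1.20 Å in the transition state and 1.22 Å after the turn, and C3-C4 is 1.51 Å before the turn, 1.50 Å at the saddle and 1.51 Å after the turn. OrbMol v2 approximates ωB97M-V in def2-TZVPD.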